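The reacting atoms and the groups around them can be read from `C[N+:3](C)([O-:7])[CH2:4]/[CH:2]=[CH:6]/CC#N>>C[N:3](C)[O:7][C@@H:6](CC#N)[CH:2]=[CH2:4]`. The step drawn here, read from left to right, is a [2,3]-Meisenheimer rearrangement of an allylic amine oxide.

What sits on the nitrogen? N3 bears a formal positive charge and four substituents: two methyl groups, O7 with its formal negative charge, and the methylene carbon C4.

What sits along the carbon chain? C4 is joined to C2, which bears one hydrogen and is double-bonded to C6. C6 bears one hydrogen and a cyanomethyl group, whose methylene carbon stands between C6 and the cyano group.

Which bonds change? C6-O7 forms, joining the oxide oxygen to the alkene carbon that bears the cyanomethyl group. C4-N3 breaks, detaching the methylene carbon from nitrogen. C6-C2 drops to a single bond, and C2-C4 rises to a double bond.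

What is new in the product? The molecule `[CH2:4]=[CH:2][C@H:6](CC#N)[O:7][N:3](C)C` carries no formal charges. O7 now links neutral N3 to C6, and C6 is a stereocentre bearing a vinyl group that ends in the methylene carbon C4.

The two barriers told here count from the reactant at its lowest located minimum; in this class one molecule passes through the saddle point; all at B3LYP-D3(BJ)/def2-SVP in the gas phase, the geometries and harmonic frequencies too. A barrier with zero-point energy is the electronic barrier plus the change in the energy that vibrations retain at absolute zero. For this step the calculation gives 9.6 kcal/mol in electronic energy and 8.2 kcal/mol with zero-point energy: its correction is -1.4 kcal/mol. The class is counted over 91 steps: their median correction is -1.5 kcal/mol, and four in five of them fall between -1.9 kcal/mol and -0.9 kcal/mol; the step told here lies inside that range. For a further step of the class: its electronic barrier less 1.5 kcal/mol, margin 0.6 kcal/mol: enough in at least four of five counted steps. Checked on this step itself: 8.1 kcal/mol from the rule, 8.2 kcal/mol from the calculation, a distance of 0.1 kcal/mol, inside the margin. On the same geometries the more reliable ωB97M-V/def2-TZVP gives this step an electronic barrier of 19.8 kcal/mol.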